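Which bonds between the labelled atoms have to be broken, and which change their order, in this reaction: `C[C:6]1=[C:8](c2cccc(Cl)c2)[N:3](C)[C:7](=[O:4])[C:5]1=O>>C[C:6](/[C:8](c1cccc(Cl)c1)=[N:3]/C)=[C:5]=O.[C-:7]#[O+:4]`?

As drawn, from left to right, this step is a loss of carbon monoxide from a pyrrole-2,3-dione to an imidoylketene.

N3-C7 and C7-C5 are the two bonds that break, and no bond forms between atoms that are apart in the reactant. Both of these bonds end at C7, the carbonyl carbon that bears O4. N3-C7 is the amide bond of the ring, and C7-C5 joins the two neighbouring carbonyl carbons.

The reactant holds a five-membered ring of N3, C7, C5, C6 and C8. N3 is the amide nitrogen: it bears a methyl group and is joined to C7 and C8. C5 is the other carbonyl carbon of the ring, joined to C7 and C6. C6 carries a methyl group, C8 carries a meta-chlorophenyl group, and these two atoms are linked by the one carbon-carbon double bond of the ring.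

Four further bonds change their order. N3-C8, single as drawn in the reactant, rises to a double bond. C5-C6, also single as drawn, rises to a double bond. C6-C8 drops to a single bond. C7-O4, a double bond in the reactant, is the triple bond of carbon monoxide in the product, with a formal negative charge on C7 and a formal positive charge on O4.

The organic product has no ring other than that of its meta-chlorophenyl group. C5 now bears two double bonds, one to C6 and one to its own oxygen, as the ketene unit, and N3 is an imine nitrogen that bears its methyl group.

In this class one molecule passes through the saddle point; level, geometries and harmonic frequencies: B3LYP-D3(BJ)/def2-SVP, gas phase; both barriers count from the reactant at its lowest located minimum.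

Zero-point energy is what a molecule's vibrations keep at absolute zero; a barrier takes in its change from starting point to saddle point.

In electronic energy 50.3 kcal/mol, with zero-point energy 46.8 kcal/mol: this reaction's correction comes to -3.5 kcal/mol.

176 reactions counted for the class: a median correction of -3.5 kcal/mol, four in five between -3.7 kcal/mol and -3.2 kcal/mol.

Taking 3.5 kcal/mol off the electronic barrier of each of these reactions gave the one with zero-point energy to within 0.3 kcal/mol in at least four cases in five: the margin to keep.

50.3 kcal/mol less 3.5 kcal/mol leaves 46.8 kcal/mol; computed: 46.8 kcal/mol; the gap, 0.0 kcal/mol, lies inside the margin.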